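Three bonds are at stake in `CCC[C:1]1([Se@@:4](C)=[O:2])CC[CH2:3]1>>CCC[C:1]1=[CH:3]CC1.C[Se:4][OH:2]`: H3-O2 forms, H3-C3 breaks and C1-Se4 breaks. Take the starting material. It is a cyclobutane, and C1 in that ring carries a propyl chain and the selenium. Se4 holds a methyl group and O2, and C3 is the ring carbon next to C1 that bears H3. On the product side Se4-O2 drops to a single bond and C3-C1 rises to a double bond, which leaves a cyclobutene with the propyl chain on C1. The selenium departs as a separate molecule that holds its methyl group, Se4, O2 and H3. As drawn, from left to right, this step is a selenoxide syn elimination.

A chemist planning this step has plain questions. How high is the barrier for moving H3 from C3 to O2? Does the step cost energy or pay energy between the separate molecules? And how far does each number differ from one level to another?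

The saddle point and the minima on both sides were optimised at B3LYP-D3(BJ)/def2-SVP, and every other level here is a single point on those structures. Here the level is B3LYP-D3(BJ)/def2-SVP in the gas phase, energies are told in electronic energy and a barrier is measured from the reactant at its lowest located minimum, save where something else is named. For this elimination the calculation arrives at a barrier of 20.9 kcal/mol at B3LYP-D3(BJ)/def2-SVP in the gas phase, in electronic energy, above the reactant at its lowest located minimum. The balance between the cyclobutene plus its selenium partner and the starting material is a 6.8 kcal/mol reaction energy at B3LYP-D3(BJ)/def2-SVP in the gas phase, in electronic energy, between the separate, relaxed molecules of the two sides.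

The first single point keeps the basis set of the optimisation. For H3 passing from C3 to O2 it comes to a barrier of 19.7 kcal/mol at B3LYP/def2-SVP//B3LYP-D3(BJ)/def2-SVP in the gas phase, in electronic energy, above the reactant at its lowest located minimum. In electronic energy in the gas phase, the change from B3LYP-D3(BJ)/def2-SVP to B3LYP/def2-SVP//B3LYP-D3(BJ)/def2-SVP lowers the barrier, counted from the reactant at its lowest located minimum, by 1.2 kcal/mol. What sign does the balance of the step carry there? The answer is a -2.8 kcal/mol reaction energy at B3LYP/def2-SVP//B3LYP-D3(BJ)/def2-SVP in the gas phase, in electronic energy, between the separate, relaxed molecules of the two sides.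

What does the same hydrogen transfer cost once the functional stays and the basis set is swapped? One swap yields a barrier of 23.3 kcal/mol at B3LYP-D3(BJ)/6-31G(d)//B3LYP-D3(BJ)/def2-SVP in the gas phase, in electronic energy, above the reactant at its lowest located minimum. In electronic energy in the gas phase, the change from B3LYP-D3(BJ)/def2-SVP to B3LYP-D3(BJ)/6-31G(d)//B3LYP-D3(BJ)/def2-SVP raises the barrier, counted from the reactant at its lowest located minimum, by 2.4 kcal/mol. For the two sides of the step, this basis set has a 9.4 kcal/mol reaction energy at B3LYP-D3(BJ)/6-31G(d)//B3LYP-D3(BJ)/def2-SVP in the gas phase, in electronic energy, between the separate, relaxed molecules of the two sides. The other swap yields a barrier of 23.7 kcal/mol at B3LYP-D3(BJ)/def2-TZVP//B3LYP-D3(BJ)/def2-SVP in the gas phase, in electronic energy, above the reactant at its lowest located minimum. In electronic energy in the gas phase, the change from B3LYP-D3(BJ)/def2-SVP to B3LYP-D3(BJ)/def2-TZVP//B3LYP-D3(BJ)/def2-SVP raises the barrier, counted from the reactant at its lowest located minimum, by 2.8 kcal/mol. The two sides now stand at a 6.8 kcal/mol reaction energy at B3LYP-D3(BJ)/def2-TZVP//B3LYP-D3(BJ)/def2-SVP in the gas phase, in electronic energy, between the separate, relaxed molecules of the two sides.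

The last two single points use a second functional, and the questions about H3 and Se4 stay the same. With the basis set of the optimisation it has a barrier of 22.7 kcal/mol at PBE0-D3(BJ)/def2-SVP//B3LYP-D3(BJ)/def2-SVP in the gas phase, in electronic energy, above the reactant at its lowest located minimum. In electronic energy in the gas phase, the change from B3LYP-D3(BJ)/def2-SVP to PBE0-D3(BJ)/def2-SVP//B3LYP-D3(BJ)/def2-SVP raises the barrier, counted from the reactant at its lowest located minimum, by 1.8 kcal/mol. The balance of the step there is a 9.8 kcal/mol reaction energy at PBE0-D3(BJ)/def2-SVP//B3LYP-D3(BJ)/def2-SVP in the gas phase, in electronic energy, between the separate, relaxed molecules of the two sides. With the triple-zeta basis set the same functional has a barrier of 25.4 kcal/mol at PBE0-D3(BJ)/def2-TZVP//B3LYP-D3(BJ)/def2-SVP in the gas phase, in electronic energy, above the reactant at its lowest located minimum. In electronic energy in the gas phase, the change from B3LYP-D3(BJ)/def2-SVP to PBE0-D3(BJ)/def2-TZVP//B3LYP-D3(BJ)/def2-SVP raises the barrier, counted from the reactant at its lowest located minimum, by 4.5 kcal/mol. For the separated cyclobutene and selenium partner, this level closes the series with a 10.6 kcal/mol reaction energy at PBE0-D3(BJ)/def2-TZVP//B3LYP-D3(BJ)/def2-SVP in the gas phase, in electronic energy, between the separate, relaxed molecules of the two sides.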